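The forecaster could see a drawing and the bonds that change in it, along with the level, the medium and what was asked. The numbers of the calculation stayed hidden from it. The drawing is this: `C[n:7]1[n:2][n:1][c:8](-c2ccc(-c3ccc(F)cc3)o2)[n:4]1>>C[N-:7][N+:4]#[C:8]c1ccc(-c2ccc(F)cc2)o1.[N:2]#[N:1]`.

As drawn, from left to right, this step is a loss of dinitrogen from a 2,5-disubstituted tetrazole to a nitrile imine.

What can be read off the structures? The ring of `C[n:7]1[n:2][n:1][c:8](-c2ccc(-c3ccc(F)cc3)o2)[n:4]1` has five atoms: C8 and four nitrogens. N7 carries the methyl group. C8 carries the furyl group, and that group bears the fluorophenyl ring at its far end. N1 and N2 stand side by side in the ring, between C8 and N7. The bonds C8-N1 and N7-N2 break, so N1 and N2 leave as `N#N`. The atoms N7, N4 and C8 stay behind as the open chain `C[N-:7][N+:4]#[C:8]c1ccc(-c2ccc(F)cc2)o1`. In that chain N7 bears a formal negative charge and N4 a formal positive one, and N4 is drawn with a triple bond to C8.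

What would the climb cost, seen from the drawing alone? The forecaster reasoned that the price would lie in giving up the stabilization of the ring and in building a high-energy dipole. It reasoned that the new triple bond of dinitrogen would repay that price only in part. It expected the furyl group on C8 to spread the developing charge and to lower the barrier somewhat. It judged that the methyl group on N7 would stabilize the forming negative charge poorly.

What shape should the saddle point have? The forecaster expected C8-N1 to be the more stretched of the two breaking bonds. It reasoned that conjugation with the aryl system and the forming nitrile-like bond between N4 and C8 would assist that cleavage. It expected N7-N2 to be the less stretched bond. It thought the step substantially uphill in electronic energy, and it concluded that the transition state should be late.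

How far does the first of these bonds open? In the optimised structure the ring begins with a C8-N1 distance of 1.36 Å at the reactant end of the path. The saddle point of the calculation has a C8-N1 distance of 1.81 Å at the transition state. The forecast of 2.15 Å for C8-N1 is 0.34 Å longer than the calculated value.

And the other breaking bond? The ring begins with an N7-N2 distance of 1.33 Å at the reactant end of the path. The saddle point has an N7-N2 distance of 2.10 Å at the transition state. The forecast of 1.95 Å for N7-N2 is 0.15 Å shorter than the calculated value and counts as a hit. The forecast that C8-N1 would be the more stretched of the two breaking bonds does not hold: N7-N2 is stretched further.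

How far along the path does the saddle point stand? The path runs in one stage. Charges are IAO charges and bond orders are Wiberg bond orders in the IAO basis, at B3LYP-D3(BJ)/def2-SVP. The two breaking bonds keep a C8-N1 bond order of 0.53 at the transition state and an N7-N2 bond order of 0.37. Elsewhere in the ring the same structure has a C8-N4 bond order of 1.81, an N2-N1 bond order of 2.48 and an N4-N7 bond order of 1.43. C8-N1 has covered 60% of the way to its product bond order, and N7-N2 has covered 72% of the way to its product bond order. On average the two breaking bonds stand at 66% of their change in bond order. The blind forecast that the transition state would be late holds: the transition state is late.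

What happens to the charge on the departing pair of atoms? The calculation assigns a charge of -0.10 e on N2 at the reactant end of the path and a charge of -0.22 e on N1. At the saddle point the same pair carries a charge of -0.06 e on N2 at the transition state and a charge of -0.07 e on N1.

That leaves the energy of the step. Barriers are counted from the minimum at the reactant end of the path; unless something else is named they are given in free energy (harmonic, 1 atm), in the gas phase, at ωB97M-V/def2-TZVP//B3LYP-D3(BJ)/def2-SVP. The step as a whole carries a reaction energy of 13.7 kcal/mol in free energy (harmonic, 1 atm) between the minima at the two ends of the path at ωB97M-V/def2-TZVP//B3LYP-D3(BJ)/def2-SVP in the gas phase. A continuum around the molecule enters as well. Going from the gas phase to the SMD (solvation model based on density) continuum model of toluene at B3LYP-D3(BJ)/def2-SVP, in electronic energy, raises the barrier, counted from the reactant at its lowest located minimum, by 2.7 kcal/mol. Going from the gas phase to the SMD (solvation model based on density) continuum model of acetonitrile at B3LYP-D3(BJ)/def2-SVP, in electronic energy, raises the barrier, counted from the reactant at its lowest located minimum, by 4.4 kcal/mol.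

How high is the barrier itself? With the saddle point and the minima on both sides kept as optimised at B3LYP-D3(BJ)/def2-SVP, the barrier in free energy (harmonic, 1 atm) above the minimum at the reactant end of the path in the gas phase comes to 38.7 kcal/mol at B3LYP-D3(BJ)/def2-SVP, 45.7 kcal/mol at M06-2X/def2-TZVP, 50.2 kcal/mol at ωB97X-D/def2-SVP, 46.8 kcal/mol at ωB97X-D/def2-TZVP and 46.5 kcal/mol at ωB97M-V/def2-TZVP. The blind forecast of 38.0 kcal/mol for the barrier in free energy (harmonic, 1 atm) above the minimum at the reactant end of the path at ωB97M-V/def2-TZVP//B3LYP-D3(BJ)/def2-SVP in the gas phase lies 8.5 kcal/mol under the calculated value.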